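Exam question: for the step below, trace the bond changes from the two reactants to the new ring, and say where the transition state lies and in which order the new bonds change.

Answer. The reaction as drawn is `c1csc([C:6]#[N+:3][O-:5])c1.CN(C)C(=O)[C:2]#[N:7]>>CN(C)C(=O)[c:2]1[o:5][n:3][c:6](-c2cccs2)[n:7]1`. In `c1csc([C:6]#[N+:3][O-:5])c1`, C6 carries the thiophene ring and is triply bonded to N3; N3 bears the positive formal charge and is bonded to O5, which bears the negative one. In `CN(C)C(=O)[C:2]#[N:7]`, C2 carries the carbonyl group of the dimethylamide and is triply bonded to N7. The product `CN(C)C(=O)[c:2]1[n:7][c:6](-c2cccs2)[n:3][o:5]1` carries the thiophene ring and the dimethylamide group on a new five-membered ring. Reading the atoms across the arrow, two bonds must form, C6-N7 and O5-C2. C6 and O5 belong to one reactant and N7 and C2 to the other, so each new bond joins the two reactants. The triple bonds as drawn are C6-N3 and N7-C2. The step drawn here, read from left to right, is a 1,3-dipolar cycloaddition of a nitrile oxide to a cyano group.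

The drawing leaves open where the transition state lies and how the two new bonds divide the path. Unless something else is named, an energy here is an electronic energy at B3LYP-D3(BJ)/def2-SVP in the gas phase and a barrier is counted from the complex of the two partners. Bond orders are Wiberg bond orders in the IAO basis.

The atoms to look at are the two pairs that must bond, C6 with N7 and O5 with C2, and the point at 2% of the stretch of the path in which the bonds change has an electronic energy at B3LYP-D3(BJ)/def2-SVP in the gas phase of 10.9 kcal/mol above the complex of the two partners, with 2.35 Å for C6-N7 (bond order 0.07), 2.55 Å for O5-C2 (0.06).

Where does the transition state lie? 33% of the stretch of the path in which the bonds change lies before the transition state. The climb to it is a barrier of 18.1 kcal/mol above the complex of the two partners, in electronic energy at B3LYP-D3(BJ)/def2-SVP in the gas phase, next to a barrier of 19.5 kcal/mol above the complex of the two partners, in electronic energy at ωB97M-V/def2-TZVP//B3LYP-D3(BJ)/def2-SVP in the gas phase.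

How far have the two forming bonds come at that transition state? Early or late is judged here by the bond orders: on average the two forming bonds have come 24% of their way at the transition state (early under 40%, late over 60%), which makes it early; the place on the way, in per cent of the stretch, is a second measure.

Do C6-N7 and O5-C2 change together or one after the other? Along the path C6-N7 changes before O5-C2. C6-N7 is half changed at 47% of the stretch of the path in which the bonds change, and O5-C2 is half changed at 66% of that stretch. Along the path the bonds change in one stage.

The pairs to look at again are C6 with N7 and O5 with C2, and the point at 51% of the stretch of the path in which the bonds change has an electronic energy at B3LYP-D3(BJ)/def2-SVP in the gas phase of 12.6 kcal/mol above the complex of the two partners, with 1.75 Å for C6-N7 (bond order 0.66), 2.07 Å for O5-C2 (0.39). In the calculation, the point at 51% of that stretch is not the path's end: its energy stands 55.3 kcal/mol above the minimum at the product end of the path. The step as a whole has a reaction energy that comes to -42.7 kcal/mol between the minima at the two ends of the path, in electronic energy at B3LYP-D3(BJ)/def2-SVP in the gas phase.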